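How high is the barrier of this step, `C[C@@H:6]1[C:2](=[O:9])[CH2:8][CH:5]=[C:7]1c1ccccc1>>C/[CH:6]=[C:7](/c1ccccc1)[CH:5]=[CH2:8].[C-:2]#[O+:9]`, and how far does that number differ from one level of theory to another?

Let us take it slowly, bond by bond. Two bonds must break, C6-C2 and C8-C2, and these are the two ring bonds at the carbonyl carbon C2. No pair of separate atoms gets a new bond, and everything else is a change of order. C6-C7 rises to a double bond. C5-C8 rises to a double bond. C7-C5 drops to a single bond. C2-O9 becomes the triple bond of carbon monoxide.

Now read the ketone itself. Its ring has five atoms: C6, C2, C8, C5 and C7. C6 carries the methyl group, C7 carries the phenyl group, and C8 is the methylene carbon. When C2 leaves with O9, the four remaining ring carbons stay as an open chain, with the methyl group and the phenyl group still in place.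

The step drawn here, read from left to right, is a cheletropic loss of carbon monoxide from a cyclic ketone to a diene.

The saddle point and the minima on both sides were optimised at B3LYP-D3(BJ)/def2-SVP, and every other level is a single point on those geometries. So two questions are open. How high does the saddle point stand over the ketone? And what does each single point make of the same structures?

Energies are given in electronic energy at B3LYP-D3(BJ)/def2-SVP in the gas phase, unless something else is named, and a barrier is counted from the reactant at its lowest located minimum. For the climb from `C[C@@H]1C(=O)CC=C1c1ccccc1` to the saddle point, the optimisation level itself gives a 57.9 kcal/mol barrier in electronic energy above the reactant at its lowest located minimum at B3LYP-D3(BJ)/def2-SVP in the gas phase.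

The single points begin with a 58.7 kcal/mol barrier in electronic energy above the reactant at its lowest located minimum at B3LYP/def2-SVP//B3LYP-D3(BJ)/def2-SVP in the gas phase. The next single point yields a 64.9 kcal/mol barrier in electronic energy above the reactant at its lowest located minimum at PBE0-D3(BJ)/def2-SVP//B3LYP-D3(BJ)/def2-SVP in the gas phase. Its companion yields a 61.0 kcal/mol barrier in electronic energy above the reactant at its lowest located minimum at PBE0-D3(BJ)/def2-TZVP//B3LYP-D3(BJ)/def2-SVP in the gas phase. Another single point comes to a 57.8 kcal/mol barrier in electronic energy above the reactant at its lowest located minimum at M06-2X/6-311+G(d,p)//B3LYP-D3(BJ)/def2-SVP in the gas phase. The last one in the series arrives at a 62.6 kcal/mol barrier in electronic energy above the reactant at its lowest located minimum at ωB97X-D/6-311+G(d,p)//B3LYP-D3(BJ)/def2-SVP in the gas phase.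

Now for the two ends of the step, with `C=C/C(=C\C)c1ccccc1` and `[C-]#[O+]` on the right. The optimisation level gives a reaction energy of 31.8 kcal/mol in electronic energy between the separate, relaxed molecules of the two sides at B3LYP-D3(BJ)/def2-SVP in the gas phase. The single points, in the same sequence, begin with a reaction energy of 28.0 kcal/mol in electronic energy between the separate, relaxed molecules of the two sides at B3LYP/def2-SVP//B3LYP-D3(BJ)/def2-SVP in the gas phase. Next stands a reaction energy of 41.8 kcal/mol in electronic energy between the separate, relaxed molecules of the two sides at PBE0-D3(BJ)/def2-SVP//B3LYP-D3(BJ)/def2-SVP in the gas phase, and its companion gives a reaction energy of 36.3 kcal/mol in electronic energy between the separate, relaxed molecules of the two sides at PBE0-D3(BJ)/def2-TZVP//B3LYP-D3(BJ)/def2-SVP in the gas phase. The series closes with a reaction energy of 26.4 kcal/mol in electronic energy between the separate, relaxed molecules of the two sides at M06-2X/6-311+G(d,p)//B3LYP-D3(BJ)/def2-SVP in the gas phase and a reaction energy of 30.6 kcal/mol in electronic energy between the separate, relaxed molecules of the two sides at ωB97X-D/6-311+G(d,p)//B3LYP-D3(BJ)/def2-SVP in the gas phase.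

Back to the barrier, and now each single point goes beside the level of the geometry, in the same sequence. To begin, going from B3LYP-D3(BJ)/def2-SVP to B3LYP/def2-SVP//B3LYP-D3(BJ)/def2-SVP, in electronic energy in the gas phase, moves the barrier, counted from the reactant at its lowest located minimum, by 0.8 kcal/mol, which counts as about the same. For the next single point, going from B3LYP-D3(BJ)/def2-SVP to PBE0-D3(BJ)/def2-SVP//B3LYP-D3(BJ)/def2-SVP, in electronic energy in the gas phase, raises the barrier, counted from the reactant at its lowest located minimum, by 7.0 kcal/mol. For its companion, going from B3LYP-D3(BJ)/def2-SVP to PBE0-D3(BJ)/def2-TZVP//B3LYP-D3(BJ)/def2-SVP, in electronic energy in the gas phase, raises the barrier, counted from the reactant at its lowest located minimum, by 3.1 kcal/mol. Then, going from B3LYP-D3(BJ)/def2-SVP to M06-2X/6-311+G(d,p)//B3LYP-D3(BJ)/def2-SVP, in electronic energy in the gas phase, moves the barrier, counted from the reactant at its lowest located minimum, by 0.1 kcal/mol, which counts as about the same. And to close the series, going from B3LYP-D3(BJ)/def2-SVP to ωB97X-D/6-311+G(d,p)//B3LYP-D3(BJ)/def2-SVP, in electronic energy in the gas phase, raises the barrier, counted from the reactant at its lowest located minimum, by 4.7 kcal/mol.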